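When `[CH:8]#[N+:4][NH-:1]` meets `CN(C)C(=O)[CH:2]=[C:3](C)C`, which end of the three-atom chain does C2, the alkene carbon bearing the dimethylamide group, bond to? The chain runs from C8, a carbon with one hydrogen, through N4 to N1, a nitrogen with one hydrogen. The two alkene carbons differ as well: C2 has one hydrogen and the amide carbonyl group, while C3 has two methyl groups. The partners can meet in two orientations, and this discussion follows both.

On the dimethylcarbamoyl-bearing carbon at carbon path, `[CH:8]#[N+:4][NH-:1].CN(C)C(=O)[CH:2]=[C:3](C)C>>CN(C)C(=O)[C@@H:2]1[CH:8]=[N:4][NH:1][C:3]1(C)C`, C8-C2 and N1-C3 form. On the dimethylcarbamoyl-bearing carbon at nitrogen path, `[CH:8]#[N+:4][NH-:1].CN(C)C(=O)[CH:2]=[C:3](C)C>>CN(C)C(=O)[C@H:2]1[NH:1][N:4]=[CH:8][C:3]1(C)C`, C8-C3 and N1-C2 form. Each path closes a ring of five atoms, C2, C3, C8, N4 and N1, in which C2-C3 drops to a single bond and C8-N4 drops from a triple to a double bond. The products differ in what stands next to N1: `CN(C)C(=O)[C@@H:2]1[CH:8]=[N:4][NH:1][C:3]1(C)C` has the carbon with the two methyl groups bonded to N1, whereas `CN(C)C(=O)[C@H:2]1[NH:1][N:4]=[CH:8][C:3]1(C)C` has the carbon with the dimethylamide group bonded to N1.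

What do the two new bonds look like at each transition state? How high is each barrier above the separated molecules? Does the gap between those barriers allow a winner to be named? And what, if anything, tells the two transition states apart?

By bond order is meant the Wiberg bond order in the IAO basis, at B3LYP-D3(BJ)/def2-SVP. Take the closure that joins C8 to C2. Its optimised saddle point has C8-C2 at 2.31 Å and N1-C3 at 2.34 Å at the transition state of the dimethylcarbamoyl-bearing carbon at carbon path. The two forming bonds have made 25% of their change in bond order on average. The other closure joins C8 to C3, and its saddle point shows C8-C3 at 2.17 Å and N1-C2 at 2.51 Å at the transition state of the dimethylcarbamoyl-bearing carbon at nitrogen path. The two forming bonds have made 27% of their change in bond order on average. In both structures the reacting atoms form a ring of five atoms, and both are s-cis: the non-reacting carbonyl group on C2 has its oxygen on the same side of its bond to C2 as the double bond between C2 and C3.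

Now the heights of these two saddle points. Energies are given in electronic energy at ωB97M-V/def2-TZVP//B3LYP-D3(BJ)/def2-SVP in the gas phase and a barrier is counted from the separated molecules, unless something else is named. Both are measured from one common zero, the pair of starting molecules. In the calculation, the barrier in electronic energy above the separated molecules at ωB97M-V/def2-TZVP//B3LYP-D3(BJ)/def2-SVP in the gas phase on the dimethylcarbamoyl-bearing carbon at carbon path, 8.3 kcal/mol, and that on the dimethylcarbamoyl-bearing carbon at nitrogen path, 7.5 kcal/mol, are about the same. Stated as a single gap, the barrier in electronic energy above the separated molecules at ωB97M-V/def2-TZVP//B3LYP-D3(BJ)/def2-SVP in the gas phase of the dimethylcarbamoyl-bearing carbon at nitrogen path and that of the dimethylcarbamoyl-bearing carbon at carbon path lie 0.8 kcal/mol apart, which counts as about the same. On the choice between the two orientations, the dimethylcarbamoyl-bearing carbon at nitrogen path and the dimethylcarbamoyl-bearing carbon at carbon path lie too close to name a winner.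

How do the two ring products stand? The reaction energy in electronic energy between the separate, relaxed molecules of the two sides at ωB97M-V/def2-TZVP//B3LYP-D3(BJ)/def2-SVP in the gas phase on the dimethylcarbamoyl-bearing carbon at carbon path, -66.7 kcal/mol, and that on the dimethylcarbamoyl-bearing carbon at nitrogen path, -65.7 kcal/mol, are about the same.

The remaining questions concern the saddle points themselves. Where on its path does each one lie? The transition state is early in both paths, and the mean share of their change in bond order that the two forming bonds have made at the transition state of the dimethylcarbamoyl-bearing carbon at carbon path, 25%, and that at the transition state of the dimethylcarbamoyl-bearing carbon at nitrogen path, 27%, are about the same. Do the two new bonds of the C8-C2 closure keep pace with each other? At the transition state of the dimethylcarbamoyl-bearing carbon at carbon path, C8-C2 and N1-C3 are about equally far along. How even is the advance of the bonds on each path, taken as one number? The synchronicity at the transition state of the dimethylcarbamoyl-bearing carbon at carbon path, 0.97, is larger than that at the transition state of the dimethylcarbamoyl-bearing carbon at nitrogen path, 0.78.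

One further reading remains for the reader to set beside the barriers above. At the level that supplied the geometries, the barrier in electronic energy above the separated molecules at B3LYP-D3(BJ)/def2-SVP in the gas phase on the dimethylcarbamoyl-bearing carbon at carbon path, 4.6 kcal/mol, and that on the dimethylcarbamoyl-bearing carbon at nitrogen path, 3.7 kcal/mol, are about the same.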